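`C/[C:4](=[N:7]\C(F)F)[O:9][c:8]1ccccc1`

C8-N7 has to be made and C8-O9 has to be broken in `C/[C:4](=[N:7]\C(F)F)[O:9][c:8]1ccccc1>>C[C:4]([N:7](C(F)F)[c:8]1ccccc1)=[O:9]`. As drawn, from left to right, this step is a Chapman rearrangement. The molecule on the left is a phenyl imidate: C4 carries a double bond to N7 and a single bond to O9, and O9 is bonded to the phenyl ring through the ring carbon C8. The molecule on the right is an amide, in which the same ring is bonded through C8 to N7 and O9 is a carbonyl oxygen on C4. One molecule stands on each side of the arrow, and both have the same atoms. O9 and N7 are both bonded to C4 on the left, so the phenyl ring passes between two atoms that are linked through a single carbon. In the same step, O9-C4 rises to a double bond and C4-N7 drops to a single bond. N7 is bonded to two heavy atoms on the left and to three on the right, while O9 is bonded to two on the left and to one on the right. N7 carries a difluoromethyl group, and C4 carries a methyl group. The phenyl ring has no substituent beyond its bond at C8, and no atom bears a formal charge on either side. Each reaction energy is the difference between the reactant and the product, each at its lowest located minimum: what the product side has, less what the reactant side has; a single level serves throughout, B3LYP-D3(BJ)/def2-SVP in the gas phase, for geometries and harmonic frequencies too; throughout this class one molecule becomes another. In electronic energy the reaction energy is -20.2 kcal/mol, with zero-point energy -19.9 kcal/mol: this step's correction comes to +0.3 kcal/mol. Zero-point energy is what vibrations hold even at absolute zero; as many molecules leave as entered, and what changes is how stiff the vibrations are. Over 14,077 computed steps of every class in which one molecule becomes another (up to 26 non-hydrogen atoms), the correction has a median of 0.0 kcal/mol, and four in five lie between -0.9 kcal/mol and +1.8 kcal/mol; so a step of no known class is estimated by its electronic reaction energy unchanged, with 1.8 kcal/mol as the margin. Narrowed to this class (151 counted steps) the median correction is +0.6 kcal/mol and four in five fall between +0.3 kcal/mol and +0.8 kcal/mol; the step told here stands at the lower end of that range. With the class known, add 0.6 kcal/mol to a further step's electronic reaction energy to get the one with zero-point energy, with a margin of 0.3 kcal/mol (how far that range reaches from its median); such a margin covers the correction alone and says nothing of how accurate either reaction energy is. Worked on this step, the rule by the count of molecules keeps -20.2 kcal/mol; computed: -19.9 kcal/mol; 0.3 kcal/mol apart, inside the count's margin of 1.8 kcal/mol. With the class known, -20.2 kcal/mol plus 0.6 kcal/mol comes to -19.6 kcal/mol, which leaves 0.3 kcal/mol to the computed -19.9 kcal/mol, inside the class's margin of 0.3 kcal/mol; on this step neither rule is the closer.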